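What does `N=[C:8](N)[NH2:4].C=[CH:6]C>>[H]/N=[C:8](\N)[C:6](=C)C.[NH3:4]` ask of its bonds, how far does its barrier move between the two calculations, and what do I allow for on a next step like it?

C6-C8 forms, H6-N4 forms, C6-H6 breaks and C8-N4 breaks. A class here gathers steps in which the same bonds change; in this step a carbon-carbon bond forms, a hydrogen-nitrogen bond forms, a carbon-hydrogen bond breaks and a carbon-nitrogen bond breaks; its fellow members are steps that start from two molecules, from a public data set, recomputed here. Membership goes by the changing bonds and by which of them share an atom, not by what else the molecules bear; the largest member has 10 non-hydrogen atoms.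

Take the two molecules in turn. One partner, `N=[C:8](N)[NH2:4]`, is guanidine. Its carbon C8 carries three nitrogens: one joined by a double bond and bearing a single hydrogen, and two joined by single bonds, each bearing two hydrogens. N4 is one of these two. The other partner, `C=[CH:6]C`, is propene. Its reacting carbon C6 is the middle carbon of the chain, with a double bond to the methylene end, a single bond to the methyl group, and H6 as its one hydrogen. At the saddle point C6, C8, N4 and H6 form a ring of four atoms. Two molecules come out. In `[NH3:4]`, ammonia, N4 now bears the former H6 beside its two hydrogens. In `[H]/N=[C:8](\N)[C:6](=C)C`, C8 now bears C6 in the place of N4, and C6 bears C8 in the place of H6.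

Electronic energies in the gas phase, barriers from the separated molecules; both levels on geometries from B3LYP-D3(BJ)/def2-SVP. This step's barrier is 80.3 kcal/mol at B3LYP/def2-SVP and 74.2 kcal/mol at B3LYP-D3(BJ)/def2-SVP: it moves by -6.1 kcal/mol. For that change the class's median is -6.1 kcal/mol over 130 steps computed alike; eight of ten lie between -7.7 kcal/mol and -4.8 kcal/mol; this step lies inside that span. What carries over to a next step computed alike is the barrier at B3LYP/def2-SVP plus the class's median, with an allowance of 1.6 kcal/mol, as an estimate of the barrier at B3LYP-D3(BJ)/def2-SVP: eight of ten or more of the counted steps lay inside. If nothing is added, this step's barrier at B3LYP/def2-SVP is 6.1 kcal/mol off the one at B3LYP-D3(BJ)/def2-SVP; adding the median gives 74.2 kcal/mol and leaves 0.0 kcal/mol: within the allowance. This step belongs to the 130 steps counted.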